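On seeing the two structures, the forecaster thought of a linear three-atom unit adding across an alkene to close a five-membered ring. The drawn structures allow that reading. As to the names of the two molecules, partner A is `C[C-:4]=[N+:8]=[O:3]`, which bears O3, C4 and N8, and partner B is `[CH2:6]=[CH:9]C`, which bears C6 and C9. In the labelled reaction `C[CH:9]=[CH2:6].C[C-:4]=[N+:8]=[O:3]>>C[C:4]1=[N:8][O:3][CH:9](C)[CH2:6]1`, C4 carries a methyl group and a formal negative charge, N8 carries a formal positive charge, and O3 stands at the other end of the three-atom unit. In the alkene, C6 is the methylene end and C9 bears a methyl group. Two new bonds are needed for the product `C[C:4]1=[N:8][O:3][CH:9](C)[CH2:6]1`: C6-C4 forms, and C9-O3 forms. The ring that results holds five atoms, namely C4, N8, O3, C9 and C6. The double bond C9-C6 drops to a single bond in the drawn product.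

The forecaster reasoned that no bond is broken outright, so that the barrier should come from the loss of pi bonding and from the distortion of both molecules. It reasoned that the linear unit would have to bend and that the alkene carbons would have to pyramidalize. The forecaster judged that the bending needed would be small and that the alkene should be accessible, so it expected a quick reaction. The two methyl groups were thought to be weak donors that would push the barrier up slightly against the unsubstituted pair. The forecaster assumed that the count would start from a weakly bound complex of the two molecules.

On the geometry, the forecaster pictured a saddle point in which both new bonds would still be long. It expected the alkene to be only mildly pyramidalized and the ring to be still open, so the transition state should be early. The forecaster argued that the carbon-carbon contact would be the tighter of the two. It thought that the oxygen end would reach toward the methyl-bearing carbon across a wider gap.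

The geometry is the natural place to begin with the calculation. The saddle point that the calculation gives has C6-C4 at 2.20 Å and C9-O3 at 2.39 Å at the transition state. For scale, the ring at the end of the path shows a C6-C4 distance of 1.51 Å at the product end of the path and a C9-O3 distance of 1.46 Å. Distances say where the atoms stand; how much bonding has built up is a separate question, and it needs a convention: charges are IAO charges and bond orders are Wiberg bond orders in the IAO basis, at B3LYP-D3(BJ)/def2-SVP. By that measure, the bond order of C6-C4 at the transition state, 0.30, is larger than that of C9-O3, 0.20. Set against the finished ring, C6-C4 has covered 30% of the way to its product bond order at the transition state, and C9-O3 has covered 22% of the way to its product bond order. The bonds that give up bonding are described by the calculation as C9-C6 with a bond order of 1.66, C4-N8 with a bond order of 2.12 and O3-N8 with a bond order of 1.39. As for the course of the whole path, along the path the bonds change in one stage.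

The orbitals of the separate molecules show in which direction they can interact. According to the calculation, the gap from the HOMO of partner B to the LUMO of partner A at B3LYP-D3(BJ)/def2-SVP, 7.8 eV, is larger than the gap from the HOMO of partner A to the LUMO of partner B at B3LYP-D3(BJ)/def2-SVP, 7.3 eV.

What remains is the height of the saddle point, and this again needs a convention: energies are given in electronic energy at ωB97M-V/def2-TZVP//B3LYP-D3(BJ)/def2-SVP in the gas phase, unless something else is named, and a barrier is counted from the complex of the two partners. The calculation gives a barrier of 17.2 kcal/mol in electronic energy above the complex of the two partners at ωB97M-V/def2-TZVP//B3LYP-D3(BJ)/def2-SVP in the gas phase. Beyond the saddle point the ring closes, and the calculation gives a reaction energy of -46.9 kcal/mol in electronic energy between the minima at the two ends of the path at ωB97M-V/def2-TZVP//B3LYP-D3(BJ)/def2-SVP in the gas phase.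

The verdicts can now be taken item by item. On the carbon-carbon contact: the blind forecast of 2.18 Å for C6-C4 at the transition state came out 0.02 Å too short, which counts as a hit. On the carbon-oxygen contact: the forecast of 2.42 Å for C9-O3 came out 0.03 Å too long, which counts as a hit. On the position of the saddle point along the path: the blind forecast that the transition state would be early holds: this is an early transition state. On the barrier: the blind forecast of 13.0 kcal/mol for the barrier in electronic energy above the complex of the two partners at ωB97M-V/def2-TZVP//B3LYP-D3(BJ)/def2-SVP in the gas phase came out 4.2 kcal/mol too low.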